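Which bonds are made and which are broken between the labelled atoms is read from the reaction as drawn, `O=[C:5]=[CH:9]/[CH:7]=[CH:8]\[CH:4]=[CH:2]\c1ccccn1>>O=[C:5]1[CH:9]=[CH:7][CH:8]=[CH:4][C@@H:2]1c1ccccn1`. The step drawn here, read from left to right, is a six-electron ring closure of a dienylketene to a cyclohexa-2,4-dienone. The one new bond is C5-C2, and no bond is broken outright. The reactant is an open chain of six carbons. At one end, C5 is the central carbon of a ketene, doubly bonded to oxygen and to C9. At the other end, C2 bears one hydrogen and a pyridine ring, joined through the ring carbon next to nitrogen. The C7-C8 double bond is drawn with C9 and C4 on the same side, and the C4-C2 double bond with C8 and the pyridine ring on opposite sides. Along the chain, C5-C9 drops to a single bond and C9-C7 rises to a double bond. C7-C8 drops to a single bond, C8-C4 rises to a double bond, and C4-C2 drops to a single bond. The product is a six-membered carbon ring with a ketone group and two ring double bonds. In it, C5 carries the oxygen, and C2 is a stereocentre with single bonds to C5, C4, hydrogen and the pyridine ring. The energies are electronic, in the gas phase; by reaction energy is meant the difference between the reactant and the product, each at its lowest located minimum; both levels are run on one set of geometries, from B3LYP-D3(BJ)/def2-SVP. At M06-2X/def2-TZVP this step's reaction energy is -16.4 kcal/mol; at ωB97M-V/def2-TZVP it is -19.9 kcal/mol; the shift is -3.5 kcal/mol. Over 127 counted steps of this class, the same change of level shifts the reaction energy by -2.3 kcal/mol in the median, by -3.1 kcal/mol to -1.8 kcal/mol in eight of ten; this step, one of those counted, lies under that span. For a further step in this class, take 2.3 kcal/mol off the value at M06-2X/def2-TZVP, and the result estimates its reaction energy at ωB97M-V/def2-TZVP, with a margin of 0.8 kcal/mol (how far the span above reaches from its median); what the margin covers is the shift's spread among the counted steps, not the error of either level. This step by the rule: -16.4 kcal/mol less 2.3 kcal/mol comes to -18.7 kcal/mol; at ωB97M-V/def2-TZVP the calculation gives -19.9 kcal/mol, a gap of 1.2 kcal/mol, outside the margin.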